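`COc1cccc[n:1]1.C[C:8](=[O:7])[O:6][OH:2]`

A methoxy group sits on the ring carbon beside the ring nitrogen N1 of `COc1ccccn1`. In the peracid `C[C:8](=[O:7])[O:6][OH:2]`, the peroxide oxygen O2 carries H2 and is bonded to O6, and O6 sits on the carbonyl carbon C8, which also bears O7. The step as drawn is `COc1cccc[n:1]1.C[C:8](=[O:7])[O:6][OH:2]>>COc1cccc[n+:1]1[O-:2].C[C:8]([OH:7])=[O:6]`. The step drawn here, read from left to right, is an oxidation of a pyridine at nitrogen to its N-oxide by a peracid. In the drawing, N1-O2 and H2-O7 form, while O2-H2 and O2-O6 break. O6-C8 rises to a double bond and C8-O7 drops to a single bond.

The forecaster reasoned that the methoxy group should make the nitrogen somewhat more nucleophilic, but was probably mistaken, since a methoxy group in this position tends to make the nitrogen less so, by induction and crowding. It reasoned that the weak oxygen-oxygen bond and the cyclic migration of H2 should keep the barrier down. The forecaster expected the step to release energy, since a weak oxygen-oxygen bond would be traded for a strong nitrogen-oxygen bond. It thought that this gain in bond strength should outweigh the cost of charge separation in the product.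

Energies are given in electronic energy at ωB97M-V/def2-TZVP//B3LYP-D3(BJ)/def2-SVP in the gas phase, unless something else is named, and a barrier is counted from the separated molecules. The calculation gives a 25.8 kcal/mol barrier in electronic energy above the separated molecules at ωB97M-V/def2-TZVP//B3LYP-D3(BJ)/def2-SVP in the gas phase. Concerning the height of the climb, the blind forecast of 15.0 kcal/mol for the barrier in electronic energy above the separated molecules at ωB97M-V/def2-TZVP//B3LYP-D3(BJ)/def2-SVP in the gas phase was 10.8 kcal/mol too low.

Zero-point energy is the vibrational energy that a molecule keeps even in its lowest state. Including that term yields a 25.7 kcal/mol barrier in electronic energy with zero-point energy above the separated molecules at ωB97M-V/def2-TZVP//B3LYP-D3(BJ)/def2-SVP in the gas phase. Passing to enthalpy brings a 25.7 kcal/mol barrier in enthalpy above the separated molecules at ωB97M-V/def2-TZVP//B3LYP-D3(BJ)/def2-SVP in the gas phase. The next kind of energy is free energy, with a 37.1 kcal/mol barrier in free energy (harmonic, 1 atm) above the separated molecules at ωB97M-V/def2-TZVP//B3LYP-D3(BJ)/def2-SVP in the gas phase. Treating the low modes after Grimme leads to a 38.4 kcal/mol barrier in free energy (low modes after Grimme, 1 atm) above the separated molecules at ωB97M-V/def2-TZVP//B3LYP-D3(BJ)/def2-SVP in the gas phase. The standard state is the remaining choice, and the harmonic treatment then has a 35.2 kcal/mol barrier in free energy (harmonic, 1 M) above the separated molecules at ωB97M-V/def2-TZVP//B3LYP-D3(BJ)/def2-SVP in the gas phase. The treatment after Grimme has a 36.5 kcal/mol barrier in free energy (low modes after Grimme, 1 M) above the separated molecules at ωB97M-V/def2-TZVP//B3LYP-D3(BJ)/def2-SVP in the gas phase.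

The count can also start at the complex of the two partners, the minimum at the reactant end of the path. From that zero the calculation shows a 34.1 kcal/mol barrier in electronic energy above the complex of the two partners at ωB97M-V/def2-TZVP//B3LYP-D3(BJ)/def2-SVP in the gas phase. The free energy from this zero comes to a 34.1 kcal/mol barrier in free energy (harmonic, 1 M) above the complex of the two partners at ωB97M-V/def2-TZVP//B3LYP-D3(BJ)/def2-SVP in the gas phase. Counted from the complex of the two partners the barrier in electronic energy at B3LYP-D3(BJ)/def2-SVP in the gas phase is 13.8 kcal/mol higher than counted from the separated molecules. The depth of the complex is no sharp number here: in a double-zeta basis close partners borrow each other's basis functions, and that lowers both the complex and the transition state by a few kcal/mol against the separated molecules.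

The path has a -22.1 kcal/mol reaction energy in electronic energy between the minima at the two ends of the path at B3LYP-D3(BJ)/def2-SVP in the gas phase. It also has a -19.5 kcal/mol reaction energy in electronic energy between the minima at the two ends of the path at ωB97M-V/def2-TZVP//B3LYP-D3(BJ)/def2-SVP in the gas phase. The step has a -12.2 kcal/mol reaction energy in electronic energy between the separate, relaxed molecules of the two sides at ωB97M-V/def2-TZVP//B3LYP-D3(BJ)/def2-SVP in the gas phase. On the energy of the overall step, the blind forecast of -45.0 kcal/mol for the reaction energy in electronic energy between the separate, relaxed molecules of the two sides at ωB97M-V/def2-TZVP//B3LYP-D3(BJ)/def2-SVP in the gas phase was 32.8 kcal/mol too low.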